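Question: following the step `C[C@]1(CO)C[C@@:2]2(C)[N:9]=[N:5][C@@H:7]1[N:8]=[N:1]2>>C[C@]1(CO)C[C:2](C)=[N:9][N:5]=[CH:7]1.[N:8]#[N:1]` from the reactant end to the product end, which bonds change, where does the transition state lie, and how high is the barrier?

Answer. C2 is a bridgehead carbon that carries a methyl group and is joined to the ring methylene. C7 is the other bridgehead: it carries one hydrogen and is joined to the quaternary carbon that bears a methyl group and a hydroxymethyl group. Three bridges of two atoms each link C2 and C7. One is the methylene with the quaternary carbon, one is the azo unit of N1 and N8, and one is the azo unit of N9 and N5. N1 and N9 sit on C2, while N8 and N5 sit on C7, so both bridgeheads carry two nitrogens. The methyl groups and the hydroxymethyl group carry no bond that changes, and neither does the methylene.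

Reading the two sides of the arrow, two bonds break: C2-N1 and N8-C7. The unit of N1 and N8 leaves as `[N:8]#[N:1]`, so N1-N8 goes from the double bond drawn in the bridge to a triple bond. C2-N9 rises to a double bond, C7-N5 rises to a double bond, and N5-N9 drops to a single bond. What stays behind is `CC1=NN=C[C@@](C)(CO)C1`. This product has one six-membered ring.

The step drawn here, read from left to right, is a retro-Diels-Alder loss of dinitrogen from the bicyclic adduct of an azine and an alkene.

What would one expect from these structures? The forecaster reasoned that the new nitrogen-nitrogen triple bond, the opening of the bicycle and the conjugated product ring would give a large driving force. It expected a transition state roughly midway, with the breaking bonds stretched but not yet gone. The forecaster reasoned that the remaining azo bridge would stabilise the transition state through its developing conjugation. That should bring the barrier well below that of a saturated bicyclic azo compound. It reasoned that the nitrogen lone pairs would make the forming azine less stabilising than a carbon diene. The forecaster concluded that a balance of these two effects would fix the height of the barrier. The forecaster argued that radical or cationic character would sit better on the more substituted C2. It concluded that C2-N1 should stretch ahead of N8-C7. It judged that the shared bicyclic framework would keep the two ends close, and it expected a single transition state in one continuous stage with no plateau.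

Now to the calculation. The level is B3LYP-D3(BJ)/def2-SVP in the gas phase and the energies are given in electronic energy, unless something else is named; a barrier is counted from the minimum at the reactant end of the path. Charges are IAO charges and bond orders are Wiberg bond orders in the IAO basis.

The two bonds to watch along the path are C2-N1 and N8-C7, which tie the departing nitrogens to the bridgeheads. For this pair, 4% into the stretch of the path in which the bonds change, the electronic energy at B3LYP-D3(BJ)/def2-SVP in the gas phase stands at 2.5 kcal/mol above the minimum at the reactant end of the path; C2-N1 is 1.58 Å long (bond order 0.86), N8-C7 is 1.55 Å long (0.90).

Where does the transition state lie? The transition state comes at 29% of the stretch of the path in which the bonds change. What do the same two bonds look like at that point? 29% into the stretch of the path in which the bonds change, the electronic energy at B3LYP-D3(BJ)/def2-SVP in the gas phase stands at 9.3 kcal/mol above the minimum at the reactant end of the path; C2-N1 is 1.84 Å long (bond order 0.54), N8-C7 is 1.79 Å long (0.59).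

How high is the climb? It comes out as a barrier of 9.3 kcal/mol in electronic energy above the minimum at the reactant end of the path at B3LYP-D3(BJ)/def2-SVP in the gas phase. Beside it stands a barrier of 12.1 kcal/mol in electronic energy above the minimum at the reactant end of the path at ωB97M-V/def2-TZVP//B3LYP-D3(BJ)/def2-SVP in the gas phase. On the height: the blind forecast of 32.0 kcal/mol for the barrier in electronic energy above the minimum at the reactant end of the path at B3LYP-D3(BJ)/def2-SVP in the gas phase lies 22.7 kcal/mol over the calculated value. As for the place of the saddle point on the path, the blind forecast that the transition state would be central holds: judged by how far the bond changes have come, the transition state is central. The forecast that the path would run in one stage holds: the path runs in one stage.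

Do the two carbon-nitrogen bonds change in turn or side by side? At the transition state, C2-N1 and N8-C7 are about equally far along. C2-N1 reaches half of its change at 33% of the stretch of the path in which the bonds change. N8-C7 reaches half of its change at 36% of that stretch. Regarding the sequence, the blind forecast that C2-N1 would change before N8-C7 along the path stays open: the calculation does not settle it.

Beyond the transition state the pair comes into view once more: 74% into the stretch of the path in which the bonds change, the electronic energy at B3LYP-D3(BJ)/def2-SVP in the gas phase stands at 9.9 kcal/mol below the minimum at the reactant end of the path; C2-N1 is 2.27 Å long (bond order 0.10), N8-C7 is 2.23 Å long (0.12). At 74% of that stretch the path is not yet at its end: the energy there lies 26.1 kcal/mol above the minimum at the product end of the path. The step as drawn has a reaction energy in electronic energy between the minima at the two ends of the path at B3LYP-D3(BJ)/def2-SVP in the gas phase that comes to -36.0 kcal/mol.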